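`CO[C@H:5]1[CH:2]=[C:6](Cl)[C:1]1=O`

The four-membered ring of the reactant is the place to begin. Going round it, the atoms are C5, C2, C6 and C1. C5 carries a methoxy group and one hydrogen. C2 carries one hydrogen and is double-bonded to C6. C6 carries the chlorine. C1 is the carbonyl carbon, and it is bonded to C5 and to C6 within the ring. The whole change as drawn is `CO[C@H:5]1[CH:2]=[C:6](Cl)[C:1]1=O>>CO/[CH:5]=[CH:2]\[C:6](Cl)=[C:1]=O`.

What differs between the two sides? On the right the ring is gone. The methoxy group still sits on C5 and the chlorine still sits on C6, while C1 now stands between two double bonds, one to C6 and one to its oxygen. Read against the left side, C1-C5 breaks, C1-C6 rises to a double bond, C2-C5 rises to a double bond, and C6-C2 drops to a single bond. As drawn, from left to right, this step is an electrocyclic ring opening of a cyclobutenone to a vinylketene.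

How many stages should such a change take? The forecaster reasoned that nothing attacks here and nothing leaves. It concluded that the stretching and breaking of C1-C5 would be the only event, with one transition state and no intermediate.

How high should the barrier be? The forecaster thought that losing the four-membered ring and gaining a conjugated ketene would make the step easier. The forecaster expected only a mild effect from the chlorine on C6, which would not stand on a rotating terminus. To the forecaster, the methoxy group on C5 would matter more. It reasoned that this group would have to swing inward to end on the same side as the ketene carbon. It pictured the oxygen lone pair pressing toward the orbital of the breaking bond, and it expected this inward turn to raise the barrier above what the favourable step alone would need.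

Where on the path should the transition state fall? The forecaster expected it midway, since the step should run moderately downhill and C1-C5 would have to stretch considerably before the new conjugated system could form.

What does the calculation make of the path? What follows is electronic energy at B3LYP-D3(BJ)/def2-SVP in the gas phase wherever nothing else is named, with each barrier counted from the minimum at the reactant end of the path. The bond orders are of Wiberg's kind, in the IAO basis and the charges are IAO charges. The bond to watch is C1-C5, which joins the carbonyl carbon to the carbon that bears the methoxy group. Its length and its bond order are the two things to read at each point. 4% into the stretch of the path in which the bonds change, the electronic energy at B3LYP-D3(BJ)/def2-SVP in the gas phase stands at 10.7 kcal/mol above the minimum at the reactant end of the path; C1-C5 is 1.71 Å long (bond order 0.81).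

Where does the saddle point lie, and how does the breaking bond stand against it? The transition state lies at 50% of the stretch of the path in which the bonds change, and C1-C5 reaches half of its change at 44% of that stretch. As for its position, the blind forecast that the transition state would be central holds: judged by how far the bond changes have come, the transition state is central.

How high is that saddle point? The climb to it comes out as a barrier of 32.1 kcal/mol in electronic energy above the minimum at the reactant end of the path at B3LYP-D3(BJ)/def2-SVP in the gas phase. Next to this value stands a barrier of 37.9 kcal/mol in electronic energy above the minimum at the reactant end of the path at ωB97M-V/def2-TZVP//B3LYP-D3(BJ)/def2-SVP in the gas phase. The blind forecast of 30.0 kcal/mol for the barrier in electronic energy above the minimum at the reactant end of the path at B3LYP-D3(BJ)/def2-SVP in the gas phase lies 2.1 kcal/mol under the calculated value.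

Does anything divide the path into parts? The blind forecast that the path would run in one stage holds: the path runs in one stage.

How much is left of the ring bond on the far side of the saddle point? The same bond, C1-C5, is the one to read there. 74% into the stretch of the path in which the bonds change, the electronic energy at B3LYP-D3(BJ)/def2-SVP in the gas phase stands at 23.9 kcal/mol above the minimum at the reactant end of the path; C1-C5 is 2.40 Å long (bond order 0.15). At 74% of that stretch the path is not yet at its end: the energy there lies 24.0 kcal/mol above the minimum at the product end of the path. The whole step has a reaction energy in electronic energy between the minima at the two ends of the path at B3LYP-D3(BJ)/def2-SVP in the gas phase that comes to -0.1 kcal/mol. At this level, the product minimum lies higher, relative to the reactant minimum, than the forecaster's guess of a moderately downhill step would put it. This step's reaction energy is better taken from ωB97M-V/def2-TZVP, which on the same geometries gives +4.3 kcal/mol. In electronic energy the path therefore ends above its start, not below. A path's ends need not be the lowest conformers: between the lowest located minima of the two sides, ωB97M-V/def2-TZVP gives an electronic reaction energy of +1.9 kcal/mol.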